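Which ring of atoms carries the bond changes in `N/[C:2](O)=[C:6](\N)[CH2:1][C:7](=O)O>>N[C:2](O)([C:7](=O)O)[C:6](N)=[CH2:1]`? At the saddle point the reacting atoms C1, C2, C6 and C7 form a ring of four atoms. The steps of one class all share one pattern of changing bonds between the same elements; in this step a carbon-carbon bond forms, a carbon-carbon bond breaks, a carbon-carbon single bond becomes a double bond and a carbon-carbon double bond becomes a single bond; the members are steps that start from one molecule, taken from two public data sets and computed anew. The sorting looks at the changing bonds and at which of them share an atom, at nothing beyond in the molecule; the members hold up to 10 non-hydrogen atoms.

What is the reactant? It is an open chain of four carbon atoms, C7, C1, C6 and C2 in that order, with a carbon-carbon double bond between C2 and C6. C2, at one end of the chain, bears an amino group and a hydroxyl group. C6 bears a second amino group. C1 is a methylene carbon between C6 and C7. C7 is the carbon of a carboxylic acid group, with its doubly bonded oxygen and its hydroxyl group.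

Which bonds change? C7-C2 forms and C1-C7 breaks; C7 is the atom these two bonds share. C1-C6 rises to a double bond and C2-C6 drops to a single bond; C6 is the atom these two bonds share.

What is new in the product? C2 now bears the carboxylic acid group, beside its amino and hydroxyl groups and C6. C1 is now a terminal methylene group on C6, which bears the other amino group.

In this class one molecule passes through the saddle point; its barriers here are measured from the minimum at the reactant end of the path, at B3LYP-D3(BJ)/def2-SVP, gas phase, on that level's own geometries and harmonic frequencies. No vibration is ever at rest; what all of them keep at absolute zero is the zero-point energy, and its change enters the barrier. This step's barrier is 53.7 kcal/mol in electronic energy and 51.8 kcal/mol with zero-point energy: a correction of -1.9 kcal/mol. The class is counted over 812 steps: their median correction is -2.6 kcal/mol, and four in five of them fall between -3.5 kcal/mol and -1.4 kcal/mol; the step told here lies inside that range. An estimate for a further step of the class: its electronic barrier with 2.6 kcal/mol taken off, give or take 1.2 kcal/mol; at least four counted steps in five bear that out. On this step the rule predicts 51.1 kcal/mol, the calculation finds 51.8 kcal/mol, 0.7 kcal/mol away, inside the margin.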